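On seeing `CO[C:1]1=[CH:7][C@:9](C)([C:8](C)=O)[CH:6]=[CH:4]1>>CO[C:1]1=[CH:4][C@@H:6]([C:8](C)=O)[C:9](C)=[CH:7]1`, attention goes straight to the quaternary ring carbon, which bears a methyl group and an acetyl group. The forecaster reasoned that the acetyl group would walk one position around the ring. As drawn, from left to right, this step is a [1,5]-sigmatropic shift of an acyl group around a cyclopentadiene ring.

The ring of the reactant has five carbon atoms. Read around the ring, they are C1, C7, C9, C6 and C4, and C1 carries the methoxy group throughout. In the reactant the ring double bonds are C1-C7 and C6-C4. C8 is the carbonyl carbon of the acetyl group, and C9 is its point of attachment. C8-C9 breaks and C8-C6 forms, so C9 gives up the acetyl group and keeps its methyl group. C6 ends as a saturated ring carbon with one hydrogen and the acetyl group. In the ring, C9-C7 rises to a double bond and C4-C1 rises to a double bond. C6-C4 drops to a single bond and C1-C7 drops to a single bond.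

The forecaster pictured a bridged transition state with C8 spanning C9 and C6. It assumed that the carbonyl oxygen could accept electron density from the ring. The forecaster reasoned that the methoxy group on C1 would donate into the ring pi system. It expected that donation to lower the barrier. The forecaster judged that a concerted acyl migration in a neutral molecule with no catalyst would still be costly. It expected a barrier in the range of slow thermal rearrangements. The breaking C8-C9 bond was expected to be clearly stretched at the transition state. The forming C8-C6 bond was expected to be slightly longer than C8-C9. The forecaster concluded that two such close distances would mean a central transition state.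

How high is the climb, and where does the step end? Barriers are counted from the minimum at the reactant end of the path; unless something else is named they are given in free energy (harmonic, 1 atm), in the gas phase, at B3LYP-D3(BJ)/def2-TZVP//B3LYP-D3(BJ)/def2-SVP. The calculation assigns the step a reaction energy of -7.2 kcal/mol in free energy (harmonic, 1 atm) between the minima at the two ends of the path at B3LYP-D3(BJ)/def2-TZVP//B3LYP-D3(BJ)/def2-SVP in the gas phase. The climb comes out as a barrier in free energy (harmonic, 1 atm) above the minimum at the reactant end of the path at B3LYP-D3(BJ)/def2-TZVP//B3LYP-D3(BJ)/def2-SVP in the gas phase that comes to 18.4 kcal/mol. The blind forecast of 29.0 kcal/mol for the barrier in free energy (harmonic, 1 atm) above the minimum at the reactant end of the path at B3LYP-D3(BJ)/def2-TZVP//B3LYP-D3(BJ)/def2-SVP in the gas phase came out 10.6 kcal/mol too high. Along the reaction coordinate, the path runs in one stage.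

What do the two bonds at C8 look like at the top of the path? The bond that breaks starts from C8-C9 at 1.56 Å at the reactant end of the path. The optimised structure then has C8-C9 at 1.92 Å at the transition state. The forecast of 2.05 Å for C8-C9 came out 0.13 Å too long, which counts as a hit. The new bond ends the path with C8-C6 at 1.54 Å at the product end of the path, and the same structure has C8-C6 at 1.94 Å at the transition state. The forecast of 2.15 Å for C8-C6 came out 0.21 Å too long. Set side by side, C8-C6 at the transition state, 1.94 Å, and C8-C9, 1.92 Å, are about the same.

The electronic picture of the same structure comes next. By bond order is meant the Wiberg bond order in the IAO basis, by charge the IAO charge, at B3LYP-D3(BJ)/def2-SVP. At the migrating carbon the calculation has a C8-C6 bond order of 0.40 at the transition state and a C8-C9 bond order of 0.43. Two of the ring bonds stand at a C9-C7 bond order of 1.30 and a C4-C1 bond order of 1.34. Two further ring bonds stand at a C6-C4 bond order of 1.36 and a C1-C7 bond order of 1.38.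

Charges at the three reacting carbons can be read pair by pair. The carbonyl carbon has C8 with a charge of 0.39 e at the reactant end of the path and C8 with a charge of 0.38 e at the transition state. The carbon it leaves has C9 with a charge of -0.01 e at the reactant end of the path and C9 with a charge of 0.02 e at the transition state. The carbon it reaches has C6 with a charge of -0.13 e at the reactant end of the path and C6 with a charge of -0.14 e at the transition state.

How far have the two bonds come at the saddle point? C8-C6 has made 42% of its change in bond order, and C8-C9 has made 54% of its change in bond order. On average the two forming and breaking bonds stand at 48% of their change in bond order, with a synchronicity of 0.87 at the transition state. The blind forecast that the transition state would be central holds: the saddle point is central.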